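The forecaster saw the structures and the bonds that change. It saw no energy and no distance. I start from the same drawing: `CO[C:3](=O)[C@:2]1(C)[CH:5]=[CH:4][C:6](C(C)=O)=[CH:9]1>>CO[C:3](=O)[C@@H:9]1[C:2](C)=[CH:5][CH:4]=[C:6]1C(C)=O`.

The step drawn here, read from left to right, is a [1,5]-sigmatropic shift of an acyl group around a cyclopentadiene ring.

I read the left side. The ring has five carbons. C2 is quaternary: it carries a methyl group, the ester group through C3, and its ring neighbours C5 and C9. C6 carries the acetyl group. C9 carries a hydrogen on both sides of the arrow. Now the right side. The ester group sits on C9, and the methyl group stays on C2. C3-C2 breaks. C3-C9 forms. The ring double bonds shift: C2-C5 rises to a double bond, and so does C6-C4. C9-C6 drops to a single bond, and so does C4-C5.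

What would somebody expect from this alone? The forecaster reasoned that a carbonyl group should move more easily than a methyl would. It reasoned that the carbonyl pi system could interact with the ring pi system. It still expected a real cost, since a single bond to a quaternary carbon would have to be largely broken. The forecaster judged the two ends of the migration to be chemically similar ring carbons, so it expected a close to symmetric transition state. Both C3-C2 and C3-C9 should be long there. C3-C2 should be marginally the shorter, because the quaternary carbon should hold on a little more tightly. A slightly downhill step with a symmetric bridge should give a central transition state.

Now the calculation, one item at a time. The path runs in one stage.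

I take the breaking bond. The optimised reactant has a C3-C2 distance of 1.54 Å at the reactant end of the path. The optimised saddle point has a C3-C2 distance of 1.88 Å at the transition state. The forecast of 2.15 Å for C3-C2 turned out 0.27 Å too long.

Then the new bond. The product has a C3-C9 distance of 1.52 Å at the product end of the path. The saddle point has a C3-C9 distance of 1.89 Å at the transition state. The forecast of 2.22 Å for C3-C9 turned out 0.33 Å too long.

Distances are settled, so I move to the electrons. Bond orders are Wiberg bond orders in the IAO basis and charges are IAO charges, at B3LYP-D3(BJ)/def2-SVP. The migrating carbon is held by a bond order of 0.44 for C3-C2 at the transition state and a bond order of 0.42 for C3-C9. In the ring I find a bond order of 1.27 for C2-C5 and a bond order of 1.34 for C6-C4. The other two ring bonds on my list show a bond order of 1.31 for C9-C6 and a bond order of 1.50 for C4-C5.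

Charges next, atom by atom. The migrating carbon has 0.52 e on C3 at the reactant end of the path and 0.52 e on C3 at the transition state. The atom it leaves has -0.01 e on C2 at the reactant end of the path and 0.03 e on C2 at the transition state. The atom it reaches has -0.08 e on C9 at the reactant end of the path and -0.12 e on C9 at the transition state.

How far along is the step at its saddle point? C3-C2 has made 52% of its change in bond order. C3-C9 has made 45% of its change in bond order. On average the two forming and breaking bonds stand at 48% of their change in bond order. The calculation adds a synchronicity of 0.93 at the transition state. The blind forecast that the transition state would be central holds: this is a central transition state.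

That leaves the energies, and I fix the convention now. The level is ωB97M-V/def2-TZVP//B3LYP-D3(BJ)/def2-SVP in the gas phase, the energies are given in electronic energy and a barrier is counted from the minimum at the reactant end of the path, unless something else is named. The step as a whole has a reaction energy that comes to -7.2 kcal/mol between the minima at the two ends of the path, in electronic energy at ωB97M-V/def2-TZVP//B3LYP-D3(BJ)/def2-SVP in the gas phase.

Next, the medium. Going from the gas phase to the SMD (solvation model based on density) continuum model of acetonitrile at B3LYP-D3(BJ)/def2-SVP, in electronic energy, moves the barrier, counted from the reactant at its lowest located minimum, by 0.2 kcal/mol: the two values count as about the same. Going from the gas phase to the SMD (solvation model based on density) continuum model of toluene at B3LYP-D3(BJ)/def2-SVP, in electronic energy, moves the barrier, counted from the reactant at its lowest located minimum, by 0.1 kcal/mol: the two values count as about the same.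

Last, the height of the barrier. With the saddle point and the minima on both sides kept as optimised at B3LYP-D3(BJ)/def2-SVP, the barrier in electronic energy above the minimum at the reactant end of the path in the gas phase comes to 24.7 kcal/mol at B3LYP-D3(BJ)/def2-SVP, 25.2 kcal/mol at B3LYP-D3(BJ)/def2-TZVP, 25.2 kcal/mol at M06-2X/6-311+G(d,p), 23.1 kcal/mol at PBE0-D3(BJ)/def2-TZVP and 26.9 kcal/mol at ωB97M-V/def2-TZVP. The blind forecast of 27.0 kcal/mol for the barrier in electronic energy above the minimum at the reactant end of the path at ωB97M-V/def2-TZVP//B3LYP-D3(BJ)/def2-SVP in the gas phase turned out 0.1 kcal/mol too high, which counts as a hit.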